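Question: what path does the step `CS(=O)(=O)[N:1]=[N+:7]=[N-:8].COC[C:4](C(=O)OC)=[CH2:9]>>COC[C@:4]1(C(=O)OC)[N:8]=[N:7][N:1](S(C)(=O)=O)[CH2:9]1` take from the two partners to the ring, and how high is its barrier?

Two bonds have to be made, N1-C9 and N8-C4. No bond breaks outright: N1-N7 drops to a single bond, and C9-C4 drops to a single bond. N7-N8 is drawn as a double bond on both sides of the arrow. The azide offers a chain of three nitrogens: N1 carries the methylsulfonyl group, N7 stands in the middle with a formal positive charge, and N8 is the terminal atom with a formal negative charge. The alkene offers C9, its methylene end, and C4, which bears the ester group and the methoxymethyl group. In the drawn product these formal charges are gone, and N7 stands between N1 and N8. C9 is a ring methylene between N1 and C4, and C4 is bonded to N8, C9, the ester carbon and the methoxymethyl carbon. The atoms C4, N8, N7, N1 and C9 make up a ring of five atoms.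

As drawn, from left to right, this step is a 1,3-dipolar cycloaddition of an azide to an alkene.

How many stages does the path have? The path runs in one stage.

For the energies that now come, barriers are counted from the complex of the two partners; unless something else is named they are given in electronic energy, in the gas phase, at B3LYP-D3(BJ)/def2-SVP. For the bonds, by bond order is meant the Wiberg bond order in the IAO basis.

The atoms to watch are N1 with C9, and N8 with C4. 26% into the stretch of the path in which the bonds change, the electronic energy at B3LYP-D3(BJ)/def2-SVP in the gas phase stands at 17.7 kcal/mol above the complex of the two partners; N1-C9 is 2.24 Å long (bond order 0.18), N8-C4 is 2.49 Å long (0.11).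

Where does the transition state lie? The transition state lies at 44% of the stretch of the path in which the bonds change. Judged by how far the bond changes have come, the transition state is early.

How high does the path reach? The calculation finds a 20.6 kcal/mol barrier in electronic energy above the complex of the two partners at B3LYP-D3(BJ)/def2-SVP in the gas phase. Beside it stands a 24.0 kcal/mol barrier in electronic energy above the complex of the two partners at ωB97M-V/def2-TZVP//B3LYP-D3(BJ)/def2-SVP in the gas phase.

Do N1-C9 and N8-C4 change together or one after the other? N1-C9 reaches half of its change at 51% of the stretch of the path in which the bonds change, and N8-C4 reaches half of its change at 59% of that stretch.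

Now the atom pairs N1 with C9 and N8 with C4 once more, then the energy at that place. 75% into the stretch of the path in which the bonds change, the electronic energy at B3LYP-D3(BJ)/def2-SVP in the gas phase stands at 8.4 kcal/mol above the complex of the two partners; N1-C9 is 1.67 Å long (bond order 0.80), N8-C4 is 1.97 Å long (0.64).

At 75% of that stretch the path is not yet at its end: the energy there lies 22.1 kcal/mol above the minimum at the product end of the path. The step has a reaction energy in electronic energy between the minima at the two ends of the path at B3LYP-D3(BJ)/def2-SVP in the gas phase that comes to -13.7 kcal/mol.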